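`C[C:3](C)=[N:6][CH:1]=[C:7]=N`

Which bonds change in this step, and what does it build from the open chain?

The ring of atoms in which the bonds change at the saddle point is C3, N6, C1 and C7, in the step `C[C:3](C)=[N:6][CH:1]=[C:7]=N>>[H]/N=[C:7]1\[CH:1]=[N:6][C:3]1(C)C`. The class of this step gathers steps that start from one molecule, drawn from a public data set and recomputed at one level, in each of which, as here, a carbon-carbon bond forms, a carbon-nitrogen single bond becomes a double bond, a carbon-carbon double bond becomes a single bond and a carbon-nitrogen double bond becomes a single bond. Membership goes by the changing bonds and by which of them share an atom, not by what else the molecule bears; the largest member has 10 non-hydrogen atoms.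

The reactant `C[C:3](C)=[N:6][CH:1]=[C:7]=N` is an open chain. C3 bears two methyl groups and is doubly bonded to N6. N6 is singly bonded to C1, which bears one hydrogen. C1 is doubly bonded to C7, and C7 has a second double bond, to a terminal nitrogen with one hydrogen, so C7 stands between two double bonds.

The new bond C3-C7 forms between the two ends of the chain C3, N6, C1, C7. C1-C7 drops to a single bond, C1-N6 rises to a double bond, and C3-N6 drops to a single bond. The product `[H]/N=[C:7]1\[CH:1]=[N:6][C:3]1(C)C` is a four-membered ring, in which C3 is now a saturated carbon holding both methyl groups, and C7 is a ring carbon whose double bond to the terminal nitrogen lies outside the ring.

In this class one molecule passes through the saddle point; its barriers here are measured from the minimum at the reactant end of the path, at B3LYP-D3(BJ)/def2-SVP, gas phase, on that level's own geometries and harmonic frequencies. No vibration is ever at rest; what all of them keep at absolute zero is the zero-point energy, and its change enters the barrier. This step's barrier goes from 38.6 kcal/mol in electronic energy to 37.7 kcal/mol with zero-point energy: by -0.9 kcal/mol. -0.9 kcal/mol is the median correction over 190 of the class's steps, and -1.7 kcal/mol to -0.4 kcal/mol holds four in five of them; the step told here lies inside that range. The rule to carry over: electronic barrier less 0.9 kcal/mol gives the barrier with zero-point energy, within 0.8 kcal/mol for at least four in five counted steps. Checked on this step itself: 37.7 kcal/mol from the rule, 37.7 kcal/mol from the calculation, a distance of 0.0 kcal/mol, inside the margin.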